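The reaction as drawn is `[Cl:7][C:6][Cl:8].COC(=O)[C:5]#[C:2]C>>COC(=O)[C:5]1=[C:2](C)[C@@:6]1([Cl:7])[Cl:8]`. At its reacting atoms, a methyl group sits on C2, a methyl ester group sits on C5 through its carbonyl carbon, and two chlorine atoms, Cl7 and Cl8, sit on C6. The step drawn here, read from left to right, is an addition of a singlet carbene to an alkyne (a cyclopropene forms). Two molecules stand on the left side. One is dichlorocarbene, `[Cl:7][C:6][Cl:8]`, in which C6 is bonded to the two chlorine atoms and to nothing else. The other is the methyl ester of butynoic acid, `C[C:2]#[C:5]C(=O)OC`, in which a triple bond joins C2 and C5 and neither of these carbons bears hydrogen. One molecule stands on the right side, `COC(=O)[C:5]1=[C:2](C)[C:6]1([Cl:7])[Cl:8]`, and it holds a three-membered ring of C2, C5 and C6. Two bonds form, C6-C2 and C6-C5, and each joins the carbene carbon to one end of the alkyne. C2-C5, drawn triple on the left, is drawn double on the right and forms the third side of the ring. No bond between labelled atoms is gone from the drawing. C6 has two neighbours on the left and four on the right, while C2 and C5 have two neighbours each on the left and three each on the right. The two levels differ in how the energy is computed, not in the structures: the geometries are those of B3LYP-D3(BJ)/def2-SVP; by reaction energy is meant the difference between the separate, relaxed molecules of the two sides; the comparison is of electronic energies in the gas phase. From B3LYP-D3(BJ)/def2-SVP to B3LYP-D3(BJ)/def2-TZVP this step's reaction energy goes from -71.8 kcal/mol to -64.6 kcal/mol, a shift of +7.2 kcal/mol. Among the 239 steps counted for this class, the median shift is +8.1 kcal/mol and eight of ten fall between +6.8 kcal/mol and +9.2 kcal/mol; this step, one of those counted, lies inside that span. As to a further step of the class, the reaction energy at B3LYP-D3(BJ)/def2-TZVP is estimated as the one at B3LYP-D3(BJ)/def2-SVP plus 8.1 kcal/mol, give or take 1.3 kcal/mol, as far as that span reaches from the median; the margin tells how well the one level can stand in for the other in this class, not how accurate either is. For this step the rule yields -71.8 kcal/mol plus 8.1 kcal/mol, that is -63.7 kcal/mol; the value computed at B3LYP-D3(BJ)/def2-TZVP is -64.6 kcal/mol; the two values lie 0.9 kcal/mol apart, inside the margin.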